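I start with the drawings. Two rings of five carbons, `C[C:5]1=[CH:8]C[CH:1]=[CH:4]1` and `COC(=O)[C:5]1=[CH:8]C[CH:1]=[CH:4]1`, each meet the aldehyde `CC=O`. A methylene links C1 and C8 in each ring. For the methyl member the labelled reaction is `C[C:5]1=[CH:8]C[CH:1]=[CH:4]1.C[CH:9]=[O:2]>>C[C:5]1=[CH:4][C@@H:1]2C[C@H:8]1[O:2][C@@H:9]2C`. Two bonds form: C1-C9 and C8-O2. C4-C5 rises to a double bond. C1-C4 and C5-C8 drop to single bonds. C9-O2 drops to a single bond too. At the transition state the reacting atoms form a ring of six atoms. The one change is the group on C5: methyl in one member, methoxycarbonyl in the other. No new bond forms at C5. C5 sits next to C8, the carbon that bonds to O2.

What should the group do? The forecaster reasoned that the electron-poor carbonyl would react best with an electron-rich diene. The forecaster judged that a methyl group would raise the donor character of the diene. The forecaster reasoned that the carbon-carbon bond would run ahead of the carbon-oxygen bond and leave positive character on C4, C5 and C8. It reasoned that a methyl group on C5 would stabilize that charge. It reasoned that the ester group would withdraw electron density and destabilize the charge. It thought that conjugation of the ester with the diene would be partly lost by the transition state. The forecaster concluded that the methyl member would have the lower barrier, and it guessed a size for the gap.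

The level is ωB97M-V/def2-TZVP//B3LYP-D3(BJ)/def2-SVP in the gas phase and the energies are given in electronic energy, unless something else is named; a barrier is counted from the separated molecules. The blind forecast that the methyl member would have the lower barrier does not hold: the barrier in electronic energy above the separated molecules at ωB97M-V/def2-TZVP//B3LYP-D3(BJ)/def2-SVP in the gas phase for the methoxycarbonyl member, 20.4 kcal/mol, is lower than that for the methyl member, 21.9 kcal/mol. On the size of the gap, the blind forecast of 3.5 kcal/mol for the gap by which the methyl member would lie below the other, both barriers taken in electronic energy above the separated molecules at ωB97M-V/def2-TZVP//B3LYP-D3(BJ)/def2-SVP in the gas phase, came out 5.0 kcal/mol too large. I carry one energy difference forward: the barrier in electronic energy above the separated molecules at ωB97M-V/def2-TZVP//B3LYP-D3(BJ)/def2-SVP in the gas phase of the methoxycarbonyl member lies 1.5 kcal/mol below that of the methyl member.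

Now the transition states. The group sits next to C8. The bond to ask about next is C8-O2. C8-O2 at the transition state of the methyl member, 2.06 Å, is longer than that bond at the transition state of the methoxycarbonyl member, 1.95 Å. Then the other new bond. C1-C9 at the transition state of the methyl member, 1.98 Å, is shorter than that bond at the transition state of the methoxycarbonyl member, 2.05 Å.

How far has each bond come? The bond orders are of Wiberg's kind, in the IAO basis, at B3LYP-D3(BJ)/def2-SVP. The share of its change in bond order that C8-O2 has made at the transition state of the methoxycarbonyl member, 44%, is larger than that at the transition state of the methyl member, 37%. For the carbon-carbon bond, the share of its change in bond order that C1-C9 has made at the transition state of the methyl member, 53%, and that at the transition state of the methoxycarbonyl member, 50%, are about the same.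

Where do the saddle points sit on the path? The transition state is central in both members. Where does the step end? The reaction energy in electronic energy between the separate, relaxed molecules of the two sides at ωB97M-V/def2-TZVP//B3LYP-D3(BJ)/def2-SVP in the gas phase for the methyl member, -11.7 kcal/mol, and that for the methoxycarbonyl member, -11.4 kcal/mol, are about the same. One last check on the two barriers: the barrier in electronic energy above the separated molecules at B3LYP-D3(BJ)/def2-SVP in the gas phase for the methyl member, 18.1 kcal/mol, is higher than that for the methoxycarbonyl member, 16.9 kcal/mol.

Does the C8-O2 distance go along with the barrier here?

In this pair the lower barrier in electronic energy above the separated molecules at ωB97M-V/def2-TZVP//B3LYP-D3(BJ)/def2-SVP in the gas phase goes with the shorter C8-O2 distance at the transition state.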